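The question is how high the barrier of the step `C=[C:3](C)[CH:8]=O.N/[CH:1]=[CH:5]\O>>C=[C:3](C)[C@@H:1](N)[C@@H:5](O)[CH:8]=O` comes out at each level of theory applied to one set of optimised geometries.

In the drawn structures, C3 carries a methyl group and a methylene end, and it is bonded to C8, the carbon of the aldehyde group. In the other reactant, C1 bears the amino group and C5 bears the hydroxyl group, and these two carbons are joined by a double bond. In the product, C3 keeps its methyl group and its methylene end, and C8 is still the carbon of the aldehyde group, but C1 and C5 now stand between them as a chain. Reading across the arrow, two bonds form, C3-C1 and C8-C5. C3-C8 breaks. C1-C5 drops to a single bond. At the saddle point, the reacting atoms C1, C3, C5 and C8 form a ring of four atoms.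

The saddle point and the minima on both sides were optimised at B3LYP-D3(BJ)/def2-SVP in the gas phase, and every other level is a single point on those geometries. What barrier does each level give for this saddle point? How far does each number lie from the one at the geometry's own level?

The level is B3LYP-D3(BJ)/def2-SVP in the gas phase and the energies are given in electronic energy, unless something else is named; a barrier is counted from the separated molecules. On that footing, the step has a barrier in electronic energy above the separated molecules at B3LYP-D3(BJ)/def2-SVP in the gas phase that comes to 47.6 kcal/mol.

Next comes a barrier in electronic energy above the separated molecules at B3LYP/def2-SVP//B3LYP-D3(BJ)/def2-SVP in the gas phase that comes to 54.7 kcal/mol. Then comes a barrier in electronic energy above the separated molecules at M06-2X/def2-TZVP//B3LYP-D3(BJ)/def2-SVP in the gas phase that comes to 50.8 kcal/mol. The step also has a barrier in electronic energy above the separated molecules at ωB97M-V/def2-TZVP//B3LYP-D3(BJ)/def2-SVP in the gas phase that comes to 50.9 kcal/mol.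

Now the shifts, taken in the same order. For the opening single point, set against B3LYP-D3(BJ)/def2-SVP, B3LYP/def2-SVP//B3LYP-D3(BJ)/def2-SVP raises the barrier, counted from the separated molecules, by 7.2 kcal/mol, both in electronic energy in the gas phase. Turning to the next one, set against B3LYP-D3(BJ)/def2-SVP, M06-2X/def2-TZVP//B3LYP-D3(BJ)/def2-SVP raises the barrier, counted from the separated molecules, by 3.2 kcal/mol, both in electronic energy in the gas phase. For the third, set against B3LYP-D3(BJ)/def2-SVP, ωB97M-V/def2-TZVP//B3LYP-D3(BJ)/def2-SVP raises the barrier, counted from the separated molecules, by 3.4 kcal/mol, both in electronic energy in the gas phase.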